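Student: Given `C1[C@@H]2c3c([C@@H]([C@@]42C[C@](C)(C1)C([C:6]4=[CH2:1])=O)C(=O)OC)c(ccc3)C.C1CCC[CH:4]C1>>[CH2:1]([CH:4]1CCCCC1)[C:6]1[C@]23[C@@H](c4c(c(C)ccc4)[C@@H]3C(=O)OC)CC[C@@](C1=O)(C)C2`, what has to change, and what is the barrier?

Tutor: One bond has to form: C1-C4, between the methylene carbon of the substrate and the radical carbon of the cyclohexyl radical. No bond breaks outright. C1-C6 is drawn double in the reactant and single in the product, so it falls to a single bond. The step is an addition of a carbon radical at the methylene end of an alkene that bears a carbonyl group.

Now look at what sits on these atoms. C1 carries two hydrogens and is otherwise joined only to C6. C6 carries the ketone carbonyl carbon and a quaternary ring carbon. The cyclohexyl radical is a ring of six carbons, and C4 carries one hydrogen. In the product, C6 is the radical centre, right beside that ketone carbonyl.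

That leaves two open questions about the transition state. How far apart are C1 and C4 there, and what length does C1-C6 have? The computation gives C1-C4 at 2.42 Å at the saddle, next to C1-C6 at 1.34 Å at the saddle. For comparison, the same double bond has a C1-C6 length of 1.32 Å at the start of the path, and the drawn single bond has C1-C6 of length 1.48 Å in the path's last minimum. For the new bond, the comparison is C1-C4 at 1.54 Å at the product end.

Now the energies: how large is the barrier, and where does the step finish? For these, gas-phase electronic energy is meant, measured from the partners' complex. A neural network potential named OrbMol v2 provided both energies and geometries. The addition has a barrier that comes to 3.2 kcal/mol. For the whole step there is a -32.8 kcal/mol reaction energy from start to end of the path. Just one starting arrangement and conformer of the partners was followed. The potential approximates ωB97M-V in def2-TZVPD.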